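Question: for the closure of `C[C:3](N)=[O:8]` and `[H]/[N:7]=[CH:4]\C` to the four-membered ring `C[C@H]1N[C@](C)(N)O1`, how high is the barrier, how long are the two new bonds at the saddle point, and where on the path does that saddle point lie?

The forecaster could see the drawn structures, the list of bonds that change, and the method and medium that were to be used. It could see no energy, no distance and no bond order. What anyone reads off the drawing is this. One molecule holds a carbon-oxygen double bond whose carbon, C3, also bears a methyl group and an amino group. The other holds a carbon-nitrogen double bond whose carbon, C4, bears a methyl group and whose nitrogen, N7, bears a hydrogen. In the product C3-N7 forms and O8-C4 forms, so a ring of four atoms closes. C3-O8 drops to a single bond, and C4-N7 drops to a single bond. For naming, partner A is `C[C:3](N)=[O:8]`, which bears C3 and O8, and partner B is `[H]/[N:7]=[CH:4]\C`, which bears C4 and N7.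

From these structures the forecaster reasoned that two pi bonds closing into a four-membered ring could not pass through a symmetric saddle point. It expected the lone pair on the imine nitrogen to attack the carbonyl carbon, so that the bond between these two atoms would be the shorter of the new bonds at the saddle point. The forecaster thought that the oxygen would swing onto the imine carbon only once it had gained charge, and it expected that contact to be the longer one. On the energy, the forecaster argued that the amino group on the carbonyl carbon should push electron density into the carbonyl and make it a poorer electrophile. It expected a cost for pyramidalizing that carbon and for giving up the amide conjugation. The forecaster held that the gas phase would offer no stabilization for separated charge on the way. It also expected the product to lie above the reactants, since two pi bonds would be traded for two sigma bonds in a small ring. The forecaster concluded that the barrier should be high. Because the step should run uphill, the forecaster expected a saddle point close to the product in character.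

Now the calculation, geometry ahead of energy. As to the course of the reaction, the path runs in one stage. The ring of four reacting atoms at the saddle point shows lengths of 2.01 Å for C3-N7 and 1.79 Å for O8-C4 at the transition state. For reference, the calculation gives C3-N7 measuring 1.49 Å at the product end of the path and O8-C4 measuring 1.43 Å. To say how far the bonding has changed a convention is needed: charges are IAO charges and bond orders are Wiberg bond orders in the IAO basis, at B3LYP-D3(BJ)/def2-SVP. By that measure C3-N7 has made 39% of its change in bond order at the transition state, and O8-C4 has made 47% of its change in bond order. The two former double bonds can be read in the same way: the calculation gives a bond order of 1.14 for C3-O8 and a bond order of 1.33 for C4-N7. On the flow of charge between the molecules, partner A has given up 0.04 e of charge at the transition state.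

For the height of the saddle point a second convention applies: energies are given in electronic energy at ωB97M-V/def2-TZVP//B3LYP-D3(BJ)/def2-SVP in the gas phase, unless something else is named, and a barrier is counted from the separated molecules. The calculation gives a barrier of 47.1 kcal/mol in electronic energy above the separated molecules at ωB97M-V/def2-TZVP//B3LYP-D3(BJ)/def2-SVP in the gas phase. The climb can be split into the cost of deforming each molecule and what the deformed molecules do to each other: the 17.8 kcal/mol of electronic energy to distort partner A, the 11.4 kcal/mol of electronic energy to distort partner B and the electronic interaction energy of 17.2 kcal/mol between them add up to the barrier of 46.4 kcal/mol in electronic energy above the separated molecules at B3LYP-D3(BJ)/def2-SVP in the gas phase.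

The guesses can now be taken one at a time. On the height: the blind forecast of 40.0 kcal/mol for the barrier in electronic energy above the separated molecules at ωB97M-V/def2-TZVP//B3LYP-D3(BJ)/def2-SVP in the gas phase came out 7.1 kcal/mol too low. On the bond from the carbonyl carbon to the imine nitrogen: the blind forecast of 1.70 Å for C3-N7 at the transition state came out 0.31 Å too short. On the bond from the oxygen to the imine carbon: the forecast of 2.02 Å for O8-C4 came out 0.23 Å too long. On the place of the saddle point along the path: the blind forecast that the transition state would be late does not hold: the saddle point is central.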